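Note to self, bonds to sort out in `Clc1ccccc1[C@@H:6]1[CH:1]=[CH:3][S:5]1>>Clc1ccccc1/[CH:6]=[CH:1]/[CH:3]=[S:5]`: S5-C6 breaks, and no pair of atoms that starts apart ends up joined. That is the complete list of bonds lost or made outright. The other changes are changes of order along the same chain of atoms. C1-C6 rises to a double bond. C3-C1 drops to a single bond. S5-C3 rises to a double bond.

Reading the left side atom by atom: the ring has four members, running C6, C1, C3, S5 and back to C6, and the drawn double bond joins C1 and C3. C6 is the saturated ring carbon. It holds one hydrogen and the chlorinated benzene ring, and it is a stereocentre as drawn. S5 is bonded to C3 and C6 and to nothing else. The chlorine stands on the benzene ring, next to the ring carbon attached to C6, and no bond to it changes as drawn. On the right the four-membered ring is gone. The same four atoms form an open chain, with S5 at one end, doubly bonded to C3, and C6 at the other end, doubly bonded to C1 and still holding the benzene ring.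

The step drawn here, read from left to right, is a four-electron ring opening of a 2H-thiete.

For these notes, unless the sentence names something else, read every energy as electronic energy at B3LYP-D3(BJ)/def2-SVP in the gas phase and every barrier as measured from the minimum at the reactant end of the path. Also, the bond orders are of Wiberg's kind, in the IAO basis.

The bond to watch all along is S5-C6, the one that has to break. 4% of the way along the stretch of the path in which the bonds change, the electronic energy at B3LYP-D3(BJ)/def2-SVP in the gas phase lies 6.0 kcal/mol above the minimum at the reactant end of the path; S5-C6 measures 2.06 Å (bond order 0.88).

Where does the transition state lie? The transition state is reached at 58% of the stretch of the path in which the bonds change.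

How high is that point? The climb comes out as a 15.2 kcal/mol barrier at B3LYP-D3(BJ)/def2-SVP in the gas phase, in electronic energy, above the minimum at the reactant end of the path. Beside it stands a 23.0 kcal/mol barrier at ωB97M-V/def2-TZVP//B3LYP-D3(BJ)/def2-SVP in the gas phase, in electronic energy, above the minimum at the reactant end of the path.

How far has S5-C6 come in its own change at that point? At the transition state the breaking bond stands at 51% of its change in bond order; under 40% counts as early and over 60% as late, so it is central; the per cent of the stretch measures something else, the place on the way.

At which place on the way does S5-C6 reach half of its change? S5-C6 reaches half of its change at 57% of the stretch of the path in which the bonds change. The path has a single stage.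

Now S5-C6 once more, beyond the transition state. 75% of the way along the stretch of the path in which the bonds change, the electronic energy at B3LYP-D3(BJ)/def2-SVP in the gas phase lies 13.3 kcal/mol above the minimum at the reactant end of the path; S5-C6 measures 2.61 Å (bond order 0.32). From the point at 75% of that stretch the energy has 24.9 kcal/mol yet to fall to the minimum at the product end of the path. The step carries a -11.6 kcal/mol reaction energy at B3LYP-D3(BJ)/def2-SVP in the gas phase, in electronic energy, between the minima at the two ends of the path. With the geometries unchanged, a better level, ωB97M-V/def2-TZVP, gives this step a reaction energy of -3.3 kcal/mol.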